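On seeing `O=[N+]([O-])c1ccc([N:7]=[N+:1]=[N-:4])cc1.N#C/[CH:3]=[CH:5]\C#N>>N#C[C@H:3]1[N:7](c2ccc([N+](=O)[O-])cc2)[N:1]=[N:4][C@H:5]1C#N`, the forecaster thought of a ring that would close through N7-C3 and N4-C5 in a single transition state. The step drawn here, read from left to right, is a 1,3-dipolar cycloaddition of an azide to an alkene. Partner A is `[N-:4]=[N+:1]=[N:7]c1ccc([N+](=O)[O-])cc1`, which bears N1, N4 and N7, and partner B is `N#C/[CH:3]=[CH:5]\C#N`, which bears C3 and C5. Reading the drawing for my own notes: two bonds form, N7-C3 and N4-C5. The new ring holds C3, N7, N1, N4 and C5, five atoms in all. N7 carries the aryl ring with its para nitro group, and C3 and C5 each keep a cyano group. N1 and N4 are joined by a double bond in the product, and C3-C5 and N7-N1 each drop to a single bond.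

The forecaster reasoned that the two cyano groups would make partner B the electron-poor side. It argued that the filled orbital of partner A should donate into the empty orbital of partner B. The forecaster argued that the para nitro group would pull density out of partner A and would weaken that donation. It concluded that the barrier should sit somewhat above that of a well-matched pair. For the lengths, the forecaster assumed that the two alkene carbons were equivalent and that any imbalance would come from partner A. It mistakenly reasoned that terminal N4 would carry the larger donor coefficient, which in an azide lies on the substituted nitrogen, and it argued that N7 would be tied to the aryl ring and shielded by it. It expected a shorter N4-C5 and a longer N7-C3 at the transition state. The forecaster judged the step to be moderately exothermic and the partial bonds to be of ordinary length, and it concluded that the transition state would be central.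

Now the calculation. The path has a single stage, and the saddle point carries a single imaginary frequency of 388i cm-1.

First the distances. The optimised structure has N7-C3 at 2.06 Å at the transition state. The forecast of 2.30 Å for N7-C3 is 0.24 Å longer than the calculated value. For the other forming bond, the geometry has N4-C5 at 2.03 Å. The forecast of 2.10 Å for N4-C5 is 0.07 Å longer than the calculated value and counts as a hit. The far end of the path has N7-C3 at 1.47 Å at the product end of the path and N4-C5 at 1.50 Å. Now the motion at the saddle point: of the stretching of the two forming bonds in the imaginary mode, N7-C3 makes up 42%; of the stretching of the two forming bonds in the imaginary mode, N4-C5 makes up 58%.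

How far have the bonds come? The bond orders are of Wiberg's kind, in the IAO basis and the charges are IAO charges, at B3LYP-D3(BJ)/def2-SVP. The computed values are a bond order of 0.39 for N7-C3 at the transition state and a bond order of 0.44 for N4-C5. Among the bonds already present in the two molecules, the calculation has a bond order of 1.37 for N7-N1, a bond order of 1.34 for C3-C5 and a bond order of 2.08 for N4-N1. N7-C3 stands at 41% of its change in bond order, and N4-C5 stands at 45% of its change in bond order. The two forming bonds have made 43% of their change in bond order on average. The blind forecast that the transition state would be central holds: the saddle point is central.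

On to the energies. Here the level is ωB97M-V/def2-TZVP//B3LYP-D3(BJ)/def2-SVP in the gas phase, energies are told in electronic energy and a barrier is measured from the separated molecules, save where something else is named. For the whole step the calculation gives a reaction energy of -19.3 kcal/mol between the separate, relaxed molecules of the two sides, in electronic energy at ωB97M-V/def2-TZVP//B3LYP-D3(BJ)/def2-SVP in the gas phase. Next the frontier orbitals: the gap from the HOMO of partner A to the LUMO of partner B at B3LYP-D3(BJ)/def2-SVP, 4.0 eV, is smaller than the gap from the HOMO of partner B to the LUMO of partner A at B3LYP-D3(BJ)/def2-SVP, 5.8 eV. Splitting the climb into its parts, the 24.6 kcal/mol of electronic energy to distort partner A, the 11.2 kcal/mol of electronic energy to distort partner B and the electronic interaction energy of -20.4 kcal/mol between them add up to the barrier of 15.4 kcal/mol in electronic energy above the separated molecules at B3LYP-D3(BJ)/def2-SVP in the gas phase. A continuum test comes next: the barrier, counted from the separated molecules, falls by 1.2 kcal/mol on the way from the gas phase into the SMD (solvation model based on density) continuum model of acetonitrile, at B3LYP-D3(BJ)/def2-SVP, in electronic energy. Across the methods, the barrier in electronic energy above the separated molecules in the gas phase, always with the saddle point and the minima on both sides as optimised at B3LYP-D3(BJ)/def2-SVP, comes to 15.4 kcal/mol at B3LYP-D3(BJ)/def2-SVP, 22.0 kcal/mol at B3LYP/6-31G(d), 19.3 kcal/mol at M06-2X/6-311+G(d,p), 17.7 kcal/mol at M06-2X/6-31G(d) and 20.0 kcal/mol at ωB97M-V/def2-TZVP. The blind forecast of 18.0 kcal/mol for the barrier in electronic energy above the separated molecules at ωB97M-V/def2-TZVP//B3LYP-D3(BJ)/def2-SVP in the gas phase lies 2.0 kcal/mol under the calculated value and counts as a hit.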